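Look at the two reactants as drawn before you think about anything else. One is `O=[CH:9][CH2:7]O`: C9 is an aldehyde carbon, doubly bonded to oxygen, and its neighbour C7 is a methylene carbon that bears a hydroxyl group. The other is `N/[CH:3]=[CH:5]/N`: C3 and C5 share a double bond, and each of them bears an amino group. The product is a single molecule, `N[C@H:3]([CH:9]=O)[C@H:5](N)[CH2:7]O`.

Which bonds have to change? Compare the drawings. C9-C3 forms and C7-C5 forms, while C7-C9 breaks. The double bond C5-C3 drops to a single bond. You see what that amounts to: the two carbons of the first reactant are parted, and each is attached to one carbon of the former double bond. The four reacting atoms C9, C3, C5 and C7 make up a ring of four at the saddle point.

What would you guess from the structures alone? A forecaster who saw no number tried. The forecaster reasoned that a four-centre step on carbon alone should be costly because the orbitals could not align well in the closed ring. It reasoned that the amino groups and the aldehyde carbon would give the saddle point a polar character, which should soften the cost somewhat. The forecaster pictured C7 as a bridging carbon held between C9 and C5. It therefore expected C7-C9 to be stretched beyond a normal single bond and the contact C7-C5 to be somewhat longer still. The forecaster judged that the breaking bond would have given up more bond order than the new bond to C7 would have taken up.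

Now to the geometry of the saddle point, where the calculation gives 2.41 Å for C7-C5 and 1.59 Å for C9-C3 and 2.00 Å for C7-C9 at the transition state. On the breaking bond, the forecast of 1.95 Å for C7-C9 came out 0.05 Å too short, which counts as a hit. On the bond from C7 to its new neighbour, the forecast of 2.15 Å for C7-C5 came out 0.26 Å too short.

How far has each bond come? You need a yardstick for that: the bond orders are of Wiberg's kind, in the IAO basis and the charges are IAO charges, at B3LYP-D3(BJ)/def2-SVP on the data set's geometries. By that yardstick the calculation finds that C9-C3 has made 84% of its change in bond order at the transition state, and that C7-C9 has made 49% of its change in bond order. For the remaining bond it finds that C7-C5 has made 21% of its change in bond order. At the transition state, C7-C5 is less advanced than C9-C3, and at the transition state, C7-C9 is less advanced than C9-C3. On the pair of bonds at C7: the blind forecast that C7-C9 would be further along than C7-C5 at the transition state has the numbers leaning in its favour: they put C7-C9 ahead, though not by enough on every measure for a firm call. Where does the saddle point stand between the two sides? In the calculation the three forming and breaking bonds have made 51% of their change in bond order on average at the transition state, and the saddle point is central.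

Does the polar picture leave a trace in the charges? The calculation shows C7 with a charge of -0.21 e at the transition state and C9 with a charge of 0.18 e.

Only now the energies, and a word on convention: what follows is electronic energy at B3LYP-D3/TZVP in the gas phase wherever nothing else is named, with each barrier counted from the separate reactants, each as the data set optimised it on its own. The energies are the RGD1 data set's own, at B3LYP-D3/TZVP; the set assigned the saddle point to this reaction with a trained classifier and reports no path followed from it at a DFT level; bond orders and charges are ours, at B3LYP-D3(BJ)/def2-SVP on the data set's geometries. How high is the climb? The calculation gives a 41.2 kcal/mol barrier in electronic energy at B3LYP-D3/TZVP in the gas phase (above the separate reactants, each as the data set optimised it on its own). Held against that number, the blind forecast of 52.0 kcal/mol for the barrier in electronic energy at B3LYP-D3/TZVP in the gas phase (above the separate reactants, each as the data set optimised it on its own) came out 10.8 kcal/mol too high. How do the two sides compare? The calculation gives a reaction energy of -24.5 kcal/mol in electronic energy at B3LYP-D3/TZVP in the gas phase (between the molecules of the two sides, each as the data set optimised it on its own). For the way back it gives a reverse barrier of 65.7 kcal/mol in electronic energy at B3LYP-D3/TZVP in the gas phase (above the product as the data set optimised it on its own). A second calculation, at the more reliable ωB97M-V/def2-TZVP//B3LYP-D3(BJ)/def2-SVP and with each molecule at its lowest located minimum, gives this step a forward barrier of 49.9 kcal/mol.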